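`C[Si](C)(C)C[CH2:8][CH2:3][S@:4](C)=[O:6]`

H8-O6 has to form, and C8-H8 and C3-S4 have to break, with C8-C3 and S4-O6 as the bonds that change their order, in `C[Si](C)(C)C[CH2:8][CH2:3][S@:4](C)=[O:6]>>C[S:4][OH:6].C[Si](C)(C)C[CH:8]=[CH2:3]`. As drawn, from left to right, this step is a sulfoxide syn elimination. The reactant `C[S@:4](=[O:6])[CH2:3][CH2:8]C[Si](C)(C)C` is a single open-chain molecule with no ring anywhere in it. S4 is the stereocentre as drawn, and it carries a methyl group, the oxygen O6 and the methylene carbon C3. C3 is bonded to S4 and to C8 and bears two hydrogens. C8, the neighbouring carbon of the chain, also bears two hydrogens, one of them the named H8, and its remaining bond goes to a further methylene group. That methylene group carries the trimethylsilyl group, whose silicon atom has three methyl groups on it and stands two bonds from C8 and three bonds from C3. C3 bears no substituent beyond S4, and C8 bears none beyond this silylmethyl chain. One molecule goes in and two come out. C8-H8 and C3-S4 break and H8-O6 forms in the same step, and C8-C3 rises to a double bond while S4-O6 drops to a single bond. The two products are `C[S:4][OH:6]`, methanesulfenic acid, with the former H8 now on O6, and `[CH2:3]=[CH:8]C[Si](C)(C)C`, allyltrimethylsilane, with C3 as a methylene end and C8 bearing one hydrogen beside the silylmethyl chain. S4 keeps its methyl group and O6, and it is not a stereocentre in this product. On geometries from B3LYP-D3(BJ)/def2-SVP throughout: electronic energies in the gas phase, with barriers from the reactant at its lowest located minimum. The barrier of this step: 25.0 kcal/mol at B3LYP-D3(BJ)/def2-SVP; 35.4 kcal/mol at ωB97M-V/def2-TZVP; the move, +10.4 kcal/mol. The class's own record, 60 steps computed alike: a median move of +12.1 kcal/mol, eight of ten from +9.3 kcal/mol to +13.9 kcal/mol: this step lies inside that span. The barrier at B3LYP-D3(BJ)/def2-SVP with the class's median added came within 2.8 kcal/mol of the barrier at ωB97M-V/def2-TZVP in eight of ten or more of these steps: allow for as much on a next step of the class. For this step the sum is 37.1 kcal/mol and the barrier at ωB97M-V/def2-TZVP 35.4 kcal/mol: 1.7 kcal/mol apart, within the allowance; without the median added the miss is 10.4 kcal/mol; this step is itself among the 60 steps counted.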